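I start with the two molecules as drawn. The dipole is `CC(=O)[CH:2]=[N+:1]=[N-:5]`. Its carbon end C2 bears an acetyl group and a hydrogen, and its other end is the terminal nitrogen N5. The alkene is `CS(=O)(=O)[C:9](C)=[CH2:3]`. C3 is a plain methylene end, and C9 bears a methyl group and a methylsulfonyl group. C2-C3 forms and N5-C9 forms. That closes a ring, and the product is `CC(=O)[C@@H:2]1[N:1]=[N:5][C@@:9](C)(S(C)(=O)=O)[CH2:3]1`. C3-C9 and C2-N1 each drop to a single bond.

How high is the climb? The forecaster reasoned that the acetyl group makes the dipole electron-poor. It reasoned that the sulfonyl group does likewise for the alkene. A pair of two such partners should have a poorer frontier-orbital match than a donor-acceptor pair, so the barrier should be somewhat raised. The forecaster thought that the substituted C9 would add to it. For the reaction energy, the forecaster argued that two pi bonds would become two sigma bonds in an easy five-membered ring. It expected the loss of the energy-rich diazo unit to add to the release. It also expected the new quaternary centre and the lost conjugation of the acetyl group to take some of it back.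

Now I need a convention: the level is ωB97M-V/def2-TZVP//B3LYP-D3(BJ)/def2-SVP in the gas phase and the energies are given in electronic energy, unless something else is named; a barrier is counted from the separated molecules. For this saddle point, whose reacting atoms form a ring of five, I find a barrier of 14.4 kcal/mol in electronic energy above the separated molecules at ωB97M-V/def2-TZVP//B3LYP-D3(BJ)/def2-SVP in the gas phase. On the height, the blind forecast of 16.0 kcal/mol for the barrier in electronic energy above the separated molecules at ωB97M-V/def2-TZVP//B3LYP-D3(BJ)/def2-SVP in the gas phase lies 1.6 kcal/mol over the calculated value and counts as a hit. The other side of the step has a -35.7 kcal/mol reaction energy in electronic energy between the separate, relaxed molecules of the two sides at ωB97M-V/def2-TZVP//B3LYP-D3(BJ)/def2-SVP in the gas phase. The blind forecast of -35.0 kcal/mol for the reaction energy in electronic energy between the separate, relaxed molecules of the two sides at ωB97M-V/def2-TZVP//B3LYP-D3(BJ)/def2-SVP in the gas phase lies 0.7 kcal/mol over the calculated value and counts as a hit.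

I go on through the kinds of energy. With vibrations in their ground state, going from electronic energy to electronic energy with zero-point energy at B3LYP-D3(BJ)/def2-SVP in the gas phase raises the barrier, counted from the separated molecules, by 1.2 kcal/mol. Next, going from electronic energy to enthalpy at B3LYP-D3(BJ)/def2-SVP in the gas phase moves the barrier, counted from the separated molecules, by 0.7 kcal/mol, which counts as about the same. The free energy of activation is the free energy of the saddle point minus that of the starting molecules, with thermal and entropy terms counted in. Here going from electronic energy to free energy (harmonic, 1 atm) at B3LYP-D3(BJ)/def2-SVP in the gas phase raises the barrier, counted from the separated molecules, by 14.1 kcal/mol. Treating the low modes differently yields a barrier of 29.3 kcal/mol in free energy (low modes after Grimme, 1 atm) above the separated molecules at ωB97M-V/def2-TZVP//B3LYP-D3(BJ)/def2-SVP in the gas phase. I change the standard state and get a barrier of 26.6 kcal/mol in free energy (harmonic, 1 M) above the separated molecules at ωB97M-V/def2-TZVP//B3LYP-D3(BJ)/def2-SVP in the gas phase.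

Then the level, on the same geometries: with the saddle point and the minima on both sides kept as optimised at B3LYP-D3(BJ)/def2-SVP, the barrier in electronic energy above the separated molecules in the gas phase comes to 10.1 kcal/mol at B3LYP-D3(BJ)/def2-SVP, 19.2 kcal/mol at B3LYP/6-31G(d), 10.0 kcal/mol at B3LYP-D3(BJ)/6-31G(d), 13.0 kcal/mol at M06-2X/6-311+G(d,p) and 14.4 kcal/mol at ωB97M-V/def2-TZVP. Against the geometry's own level, in electronic energy in the gas phase, the change from B3LYP-D3(BJ)/def2-SVP to B3LYP/6-31G(d)//B3LYP-D3(BJ)/def2-SVP raises the barrier, counted from the separated molecules, by 9.1 kcal/mol. Likewise, in electronic energy in the gas phase, the change from B3LYP-D3(BJ)/def2-SVP to M06-2X/6-311+G(d,p)//B3LYP-D3(BJ)/def2-SVP raises the barrier, counted from the separated molecules, by 2.9 kcal/mol.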